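In the reaction as drawn, `COC(OC)[CH-:6][S@+:8](C)[CH2:2][CH:1]=[CH2:5]>>COC(OC)[C@@H:6]([CH2:5][CH:1]=[CH2:2])[S:8]C`, the carbon C6 carries the formal negative charge, one hydrogen and a carbon with two methoxy groups, and it is bonded to S8. The sulfur S8 carries the formal positive charge, a methyl group and the methylene carbon C2. C2 is bonded to C1, and C1 is joined by a double bond to C5, a methylene end. As drawn, from left to right, this step is a [2,3]-sigmatropic rearrangement of an allylic sulfonium or ammonium ylide.

The reactant is a neutral molecule with two adjacent formal charges, on C6 and S8, and its allyl group is attached to sulfur through C2. The methyl group on S8 and the two methoxy groups on their carbon stand outside the bonds that change: each is drawn the same on both sides of the arrow. Four bonds are involved, all among the atoms C1, C2, C5, C6 and S8. The bond C5-C6 forms, between the negatively charged carbon and the methylene end C5. The bond C2-S8 breaks. The bond C1-C2 rises to a double bond, and the bond C5-C1 drops to a single bond. The product, `[CH2:2]=[CH:1][CH2:5][C@@H:6]([S:8]C)C(OC)OC`, carries no formal charge. Its C6 bears the allyl group through C5, alongside its hydrogen, sulfur and the carbon with the two methoxy groups; S8 is a neutral sulfide sulfur with a methyl group and C6 as its two neighbours; and C2 is now the methylene end of the double bond. S8 is drawn with a defined configuration in the reactant, and C6 is drawn with a defined configuration in the product.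

Counted from the reactant at its lowest located minimum; in this class one molecule passes through the saddle point; all at B3LYP-D3(BJ)/def2-SVP in the gas phase, the geometries and harmonic frequencies too. Added here is the change in zero-point energy, the energy that a molecule's vibrations keep even at absolute zero. 4.5 kcal/mol in electronic energy, 3.9 kcal/mol with zero-point energy: a correction of -0.6 kcal/mol. Over 31 counted reactions of the class: a median of -0.8 kcal/mol, -1.2 kcal/mol to -0.5 kcal/mol for four in five. Among these reactions a correction of -0.8 kcal/mol brought the electronic barrier to the one with zero-point energy, within a margin of 0.4 kcal/mol, in at least four cases in five. What the median correction gives here, 3.7 kcal/mol, misses the computed 3.9 kcal/mol by 0.2 kcal/mol: inside the margin.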